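How high is the barrier of the step `COc1ccc([C:1]2=[CH:7][C@H:9]([SiH3:4])[CH:2]=[CH:5]2)cc1>>COc1ccc([C:1]2=[CH:5][C@@H:2]([SiH3:4])[CH:9]=[CH:7]2)cc1`, and how far does that number differ from level to level on one set of optimised structures?

Si4-C2 has to form and Si4-C9 has to break. The silicon atom Si4 belongs to the silyl group, which is bonded to C9 in the reactant and to C2 in the product. C9 and C2 are neighbours in a five-membered ring of C1, C7, C9, C2 and C5, and C1 carries the aryl group with its methoxy substituent on both sides of the arrow. The drawn double bonds change places in the ring: C9-C7 rises to a double bond, C5-C1 rises to a double bond, C2-C5 drops to a single bond and C1-C7 drops to a single bond. As drawn, from left to right, this step is a [1,5]-sigmatropic shift of a silyl group around a cyclopentadiene ring.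

The saddle point and the minima on both sides were optimised at B3LYP-D3(BJ)/def2-SVP in gas phase, and every other level is a single point on those geometries. What does going to each of the other levels do to the barrier? Energies are given in electronic energy at B3LYP-D3(BJ)/def2-SVP in the gas phase, unless something else is named, and a barrier is counted from the reactant at its lowest located minimum.

The first comparison keeps the functional name of the geometry's own level and changes the basis set. Set against B3LYP-D3(BJ)/def2-SVP, B3LYP-D3(BJ)/def2-TZVP//B3LYP-D3(BJ)/def2-SVP moves the barrier, counted from the reactant at its lowest located minimum, by 0.1 kcal/mol, which counts as about the same, both in electronic energy in the gas phase. The next level changes the functional as well. Set against B3LYP-D3(BJ)/def2-SVP, M06-2X/def2-TZVP//B3LYP-D3(BJ)/def2-SVP lowers the barrier, counted from the reactant at its lowest located minimum, by 2.6 kcal/mol, both in electronic energy in the gas phase. Another functional with the same basis set comes next. Set against B3LYP-D3(BJ)/def2-SVP, ωB97M-V/def2-TZVP//B3LYP-D3(BJ)/def2-SVP lowers the barrier, counted from the reactant at its lowest located minimum, by 1.5 kcal/mol, both in electronic energy in the gas phase. The last level changes both names once more. Set against B3LYP-D3(BJ)/def2-SVP, ωB97X-D/6-311+G(d,p)//B3LYP-D3(BJ)/def2-SVP moves the barrier, counted from the reactant at its lowest located minimum, by 0.2 kcal/mol, which counts as about the same, both in electronic energy in the gas phase.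

How high, then, is the barrier itself at each level? Taken in the same order, beginning with the geometry's own level, the barrier in electronic energy above the reactant at its lowest located minimum in the gas phase, always with the saddle point and the minima on both sides as optimised at B3LYP-D3(BJ)/def2-SVP, comes to 14.6 kcal/mol at B3LYP-D3(BJ)/def2-SVP, 14.5 kcal/mol at B3LYP-D3(BJ)/def2-TZVP, 12.0 kcal/mol at M06-2X/def2-TZVP, 13.1 kcal/mol at ωB97M-V/def2-TZVP and 14.8 kcal/mol at ωB97X-D/6-311+G(d,p).

Now the two sides of the step. What separates the reactant from the product in energy at each level? The geometry's own level comes out with a reaction energy of 0.0 kcal/mol in electronic energy between the separate, relaxed molecules of the two sides at B3LYP-D3(BJ)/def2-SVP in the gas phase. The next level in the sequence has a reaction energy of 0.0 kcal/mol in electronic energy between the separate, relaxed molecules of the two sides at B3LYP-D3(BJ)/def2-TZVP//B3LYP-D3(BJ)/def2-SVP in the gas phase. Then comes a reaction energy of 0.0 kcal/mol in electronic energy between the separate, relaxed molecules of the two sides at M06-2X/def2-TZVP//B3LYP-D3(BJ)/def2-SVP in the gas phase. Next stands a reaction energy of 0.0 kcal/mol in electronic energy between the separate, relaxed molecules of the two sides at ωB97M-V/def2-TZVP//B3LYP-D3(BJ)/def2-SVP in the gas phase. The last of the five levels shows a reaction energy of 0.0 kcal/mol in electronic energy between the separate, relaxed molecules of the two sides at ωB97X-D/6-311+G(d,p)//B3LYP-D3(BJ)/def2-SVP in the gas phase.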